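`C[N@+:9](c1ccccc1F)([CH2:8][C:7]#[CH:2])[O-:1]`

The nitrogen N9 of the reactant bears four groups: a methyl group, a phenyl ring with fluorine ortho to the nitrogen, the oxygen O1 and the methylene carbon C8, as the reaction `C[N@+:9](c1ccccc1F)([CH2:8][C:7]#[CH:2])[O-:1]>>C[N:9](c1ccccc1F)[O:1][CH:2]=[C:7]=[CH2:8]` draws it. As drawn, from left to right, this step is a [2,3] shift of propargylamine N-oxides to O-allenyl hydroxylamines. In the reactant, N9 carries a formal positive charge, and O1, bonded to N9 alone, carries a formal negative charge. C8 links N9 to the alkyne: it is bonded to C7, and C7 is triply bonded to the terminal carbon C2, which bears one hydrogen. The reacting atoms make an open chain of five, O1, N9, C8, C7 and C2, with the oxygen at one end and the terminal alkyne carbon at the other. C8-N9 breaks, and C2-O1 forms between the two ends of that chain. C7-C8 rises to a double bond, and C2-C7, triple in the reactant, is a double bond in the product. The product carries no formal charges: O1 now links the neutral nitrogen N9 to C2, C7 is the central carbon of an allene, and C8 is its methylene end. The two barriers told here count from the reactant at its lowest located minimum; in this class one molecule passes through the saddle point; all at B3LYP-D3(BJ)/def2-SVP, geometries and harmonic frequencies too, as an ideal gas at 298.15 K and 1 atm. A Gibbs free energy of activation adds to the electronic barrier the changes in zero-point energy, thermal enthalpy and, times minus the temperature, entropy. -1.6 kcal/mol: that is the correction of this step, whose barrier is 11.7 kcal/mol in electronic energy and 10.1 kcal/mol in free energy. Counted over 36 of the class's steps, the correction has a median of -1.8 kcal/mol; the middle four fifths reach from -2.1 kcal/mol to -0.8 kcal/mol; the step told here lies inside that range. With only the electronic barrier of a further step in hand: take off 1.8 kcal/mol, keep 1.0 kcal/mol as margin; at least four of five counted steps lay inside. The rule's answer for this step is 9.9 kcal/mol, the calculated barrier 10.1 kcal/mol; they part by 0.2 kcal/mol: inside the margin. On the same geometries the more reliable ωB97M-V/def2-TZVP gives this step an electronic barrier of 21.8 kcal/mol.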